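Which bonds have to break, and which gain order, in `N#CC[n:8]1[n:3][c:9](-c2ccccc2)[o:5][c:4]1=O>>N#CC[N-:8][N+:3]#[C:9]c1ccccc1.O=[C:4]=[O:5]`?

As drawn, from left to right, this step is a loss of carbon dioxide from a 1,3,4-oxadiazol-2(3H)-one to a nitrile imine.

Two bonds break: C9-O5 and N8-C4. Both lie in the ring of the reactant, `N#CC[n:8]1[n:3][c:9](-c2ccccc2)[o:5][c:4]1=O`. That ring has five atoms. Read round from the nitrogen that carries the side chain, they are N8, N3, C9, O5 and C4, and C4 closes back onto N8.

N8 bears a methylene group, and that methylene carries a cyano group. N3 bears nothing beyond its two ring neighbours. C9 bears a phenyl group and is double-bonded to N3. O5 is the ring oxygen, bonded to C9 and to C4. C4 bears a carbonyl oxygen and is bonded to N8 as well, so C4 holds two oxygens and one nitrogen.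

With C9-O5 and N8-C4 gone, the ring is open and two molecules stand on the right of the arrow. C4-O5 rises to a double bond, and C4 with its two oxygens is carbon dioxide, `O=C=O`. C9-N3 rises to a triple bond. The other product, `N#CC[N-:8][N+:3]#[C:9]c1ccccc1`, is an open chain: C9 bears the phenyl group and the triple bond to N3, N3 carries a formal positive charge, and N8 carries a formal negative charge and the methylene group. N3-N8 is drawn as a single bond on both sides of the arrow. The phenyl group and the cyano group are drawn unchanged on both sides.

In this class one molecule passes through the saddle point; level, geometries and harmonic frequencies: B3LYP-D3(BJ)/def2-SVP, gas phase; both barriers count from the reactant at its lowest located minimum.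

Vibrations keep half a quantum each even at absolute zero: the zero-point energy; its change on the way to the saddle point goes into the barrier.

This reaction's barrier: 51.8 kcal/mol in electronic energy, 48.7 kcal/mol with zero-point energy; the correction is -3.1 kcal/mol.

83 reactions of the class are counted: their median correction is -3.3 kcal/mol, and four of five run from -3.6 kcal/mol to -3.0 kcal/mol.

What to try on a further reaction of the class: take off 3.3 kcal/mol, allow a margin of 0.3 kcal/mol; at least four cases in five stayed inside that.

51.8 kcal/mol less 3.3 kcal/mol leaves 48.5 kcal/mol; computed: 48.7 kcal/mol; the gap, 0.2 kcal/mol, lies inside the margin.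

How often such an estimate holds was counted on some computed cases of the class; for further cases it may hold less often.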